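`CO[C:4]1=[C:2](Cl)[CH2:6][O:7][C:9](=O)[CH2:8]1>>CO[C:4]([C:2](Cl)=[CH2:6])=[CH2:8].O=[C:9]=[O:7]`

`COC(=O)c1ccc([C:4]2=[C:2](Cl)[CH2:6][O:7][C:9](=O)[CH2:8]2)cc1>>COC(=O)c1ccc([C:4]([C:2](Cl)=[CH2:6])=[CH2:8])cc1.O=[C:9]=[O:7]`

Read from left to right, both reactions drawn here are of one class: each is a retro-hetero-Diels-Alder loss of carbon dioxide from a 3,6-dihydro-2-pyranone to a diene.

Same in both: a ring of six atoms, running C4, C2, C6, O7, C9, C8 and back to C4. C4 and C2 share the ring double bond, and C2 also bears chlorine. C6 and C8 are methylene carbons. C9 is the carbonyl carbon of the cyclic ester, joined to the ring oxygen O7 and to an exocyclic oxygen.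

The bond changes are the same in both as well. Two ring bonds break, C8-C9 and C6-O7, and no new link forms between atoms. C8-C4 rises to a double bond, C2-C6 rises to a double bond, O7-C9 rises to a double bond, and C4-C2 drops to a single bond.

The one difference is the group on C4. In the methoxy member it is a methoxy group, attached through its oxygen. In the 4-(methoxycarbonyl)phenyl member it is a benzene ring attached directly, with a methoxycarbonyl group para to that link. C4 belongs to neither breaking bond, but both its ring bonds change order, and it is a direct neighbour of C8, which loses its bond to C9.

Products: C9 ends up with O7 and the carbonyl oxygen as carbon dioxide. C8, C4, C2 and C6 remain a chain, a diene with methylene ends at C8 and C6, chlorine on C2 and the varied group on C4.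

A barrier means, for both members, the height above the reactant at its lowest located minimum; no lower barrier is named where the two lie within 1.0 kcal/mol; every barrier below is an electronic energy in the gas phase; each structure is the one optimised at B3LYP-D3(BJ)/def2-SVP, whatever the level of its energy.

At M06-2X/def2-TZVP one finds a barrier of 38.1 kcal/mol for the methoxy member and of 47.6 kcal/mol for the 4-(methoxycarbonyl)phenyl member: the methoxy member has the lower barrier, by 9.5 kcal/mol.

At ωB97M-V/def2-TZVP, the methoxy member has a barrier of 35.8 kcal/mol and the 4-(methoxycarbonyl)phenyl member one of 45.8 kcal/mol, a gap of 10.0 kcal/mol with the methoxy member as the lower.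

Set against M06-2X/def2-TZVP, ωB97M-V/def2-TZVP moves the methoxy member's barrier by -2.3 kcal/mol and the 4-(methoxycarbonyl)phenyl member's by -1.8 kcal/mol; taken as the 4-(methoxycarbonyl)phenyl member's barrier less the methoxy member's, the gap is +9.5 kcal/mol at M06-2X/def2-TZVP and +10.0 kcal/mol at ωB97M-V/def2-TZVP, a move of 0.5 kcal/mol.

Over 387 counted pairs, made of 306 reactions of this class, by size, the median move is 1.5 kcal/mol for a barrier and 0.2 kcal/mol for a gap, and eight gaps of ten move by 0.4 kcal/mol or less; where the gap is called at M06-2X/def2-TZVP, in 255 pairs, the order holds at ωB97M-V/def2-TZVP in 243, turns in none and is too close to call in 12; the count takes in this pair too.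

As for a further pair of this class, the estimate of the gap at ωB97M-V/def2-TZVP is the gap at M06-2X/def2-TZVP, to within 0.4 kcal/mol in eight cases of ten; a single barrier is another matter: its median move, 1.5 kcal/mol, is at least twice the gap's, 0.2 kcal/mol; what is counted is what the change of level does to a pair's gap, not the error of either level.

Worked on this pair: a move of 0.5 kcal/mol, beyond the allowance of 0.4 kcal/mol; the order of the two holds, with the methoxy member the lower at M06-2X/def2-TZVP as at ωB97M-V/def2-TZVP.

How often such an estimate holds was counted on some computed cases of the class; for further cases it may hold less often.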